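`COC(=O)[c:10]1[n:6][cH:1][cH:7][n:8][n:2]1.CS[C:5](C)=[CH2:3]`

Let's begin, as you always should, with what is drawn on the page. The first molecule is a six-membered ring holding three nitrogens and bearing an ester group. Within that ring, C10 carries the ester group and has N2 and N6 as its neighbours. Across the ring, C7 carries a hydrogen and sits between N8 and C1. In the second molecule, C5 bears a methyl group and a sulfur with its own methyl group, and C5 is double-bonded to C3, a plain methylene end. Here is the reaction as drawn: `COC(=O)[c:10]1[n:6][cH:1][cH:7][n:8][n:2]1.CS[C:5](C)=[CH2:3]>>COC(=O)[C@@:10]12[N:6]=[CH:1][C@@H:7]([N:8]=[N:2]1)[C@@:5](C)(SC)[CH2:3]2`. As drawn, from left to right, this step is a Diels-Alder reaction of an azine with an alkene. Two bonds form, C10-C3 and C7-C5.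

What would you forecast from the structures alone? The forecaster reasoned that the ring nitrogens and the ester should make C10 the most electrophilic carbon of the ring. It reasoned that the sulfur on C5 should put nucleophilic character on C3. The forecaster concluded that C3 should meet C10 first and that C7-C5 should form later. The forecaster expected a single transition state and no intermediate, since ring closure should follow smoothly. The forecaster judged that the transition state would be central, because the first bond would be forming while the second was only beginning. The forecaster reasoned that ring and alkene were a well-matched pair, and it guessed a barrier height from that pairing.

Now we walk the path, and you need two conventions for that. Energies are given in electronic energy at B3LYP-D3(BJ)/def2-SVP in the gas phase, unless something else is named, and a barrier is counted from the complex of the two partners. Also, the bond orders are of Wiberg's kind, in the IAO basis.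

Take the two new bonds, C10-C3 and C7-C5, and keep your eye on them. 26% into the stretch of the path in which the bonds change, the electronic energy at B3LYP-D3(BJ)/def2-SVP in the gas phase stands at 20.7 kcal/mol above the complex of the two partners; C10-C3 is 2.25 Å long (bond order 0.19), C7-C5 is 2.57 Å long (0.11).

Where does the transition state lie? The transition state lies at 50% of the stretch of the path in which the bonds change.

How high is that saddle point? One figure is a 28.2 kcal/mol barrier in electronic energy above the complex of the two partners at ωB97M-V/def2-TZVP//B3LYP-D3(BJ)/def2-SVP in the gas phase. The path's own figure is a 27.2 kcal/mol barrier in electronic energy above the complex of the two partners at B3LYP-D3(BJ)/def2-SVP in the gas phase. The blind forecast of 17.0 kcal/mol for the barrier in electronic energy above the complex of the two partners at B3LYP-D3(BJ)/def2-SVP in the gas phase lies 10.2 kcal/mol under the calculated value.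

The blind forecast that the transition state would be central holds: judged by how far the bond changes have come at the transition state, 42% on average (under 40% early, over 60% late), the transition state is central; the per cent of the stretch says where it lies on the way, which is another measure.

Do C10-C3 and C7-C5 change at one moment, or one after the other? The blind forecast that C10-C3 would change before C7-C5 along the path holds: along the path C10-C3 changes before C7-C5. Put in numbers, C10-C3 reaches half of its change at 47% of the stretch of the path in which the bonds change, while C7-C5 reaches half of its change at 66% of that stretch.

As for the shape of the path, the blind forecast that the path would run in one stage holds: the path runs in one stage.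

Now read C10-C3 and C7-C5 once more. 97% into the stretch of the path in which the bonds change, the electronic energy at B3LYP-D3(BJ)/def2-SVP in the gas phase stands at 6.4 kcal/mol above the complex of the two partners; C10-C3 is 1.59 Å long (bond order 0.91), C7-C5 is 1.76 Å long (0.82).

At 97% of that stretch the path is not yet at its end: the energy there lies 7.4 kcal/mol above the minimum at the product end of the path. The step has a reaction energy of -1.0 kcal/mol in electronic energy between the minima at the two ends of the path at B3LYP-D3(BJ)/def2-SVP in the gas phase. On the same geometries the more reliable ωB97M-V/def2-TZVP gives this step a reaction energy of -9.4 kcal/mol.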